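Start at the reactant end of the path, where every bond is still as drawn on the left: `COc1ccccc1[N+:5]([CH-:2][CH:3]=[CH2:7])=[CH2:9]>>COc1ccccc1[N:5]1[CH:2]=[CH:3][CH2:7][CH2:9]1`. The step drawn here, read from left to right, is a 1,5-electrocyclisation of a C-vinyl azomethine ylide.

On the left, N5 carries three things: the aryl ring with its ortho methoxy group, a double bond to the methylene end C9, and a single bond to C2. N5 bears the formal plus charge and C2 the formal minus charge. C2 is joined to C3, and C3 has a double bond to the terminal carbon C7. Read along the chain and the atoms run C9, N5, C2, C3, C7, with a methylene end at each terminus. The aryl ring and its methoxy group stand outside that chain and are drawn alike on both sides.

On the right, C9 and C7 are bonded. C9-C7 is the one new bond, and it closes the chain into a ring. The product has a five-membered ring and carries no formal charges. In that ring N5 sits between C2 and C9, and C3 and C7 complete the circuit. Comparing the two drawings, C2-C3 rises to a double bond, C3-C7 drops to a single bond, and N5-C9 drops to a single bond.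

That much the drawings give. What they leave open is the energy along the way and where the atoms stand on it. A note to self on conventions: what follows is electronic energy at B3LYP-D3(BJ)/def2-SVP in the gas phase wherever nothing else is named, with each barrier counted from the minimum at the reactant end of the path. Also, by bond order is meant the Wiberg bond order in the IAO basis, by charge the IAO charge. Along the path the bonds change in one stage.

Where does the transition state lie? The transition state comes at 36% of the stretch of the path in which the bonds change. How far apart are C9 and C7 at that place, and what is the order of C9-C7? At 36% of the stretch of the path in which the bonds change the electronic energy at B3LYP-D3(BJ)/def2-SVP in the gas phase is 9.5 kcal/mol above the minimum at the reactant end of the path, with C9-C7 at 2.49 Å (bond order 0.44).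

How high is the barrier? The calculation arrives at a barrier in electronic energy above the minimum at the reactant end of the path at B3LYP-D3(BJ)/def2-SVP in the gas phase that comes to 9.5 kcal/mol. Right beside it stands a barrier in electronic energy above the minimum at the reactant end of the path at ωB97M-V/def2-TZVP//B3LYP-D3(BJ)/def2-SVP in the gas phase that comes to 8.8 kcal/mol.

How far has the bond change come at the transition state, going by the change itself? Judged by how far the bond change has come at the transition state, 31% (under 40% early, over 60% late), the transition state is early; the per cent of the stretch says where it lies on the way, which is another measure. Where on the stretch does C9-C7 reach the middle of its change? C9-C7 reaches half of its change at 50% of the stretch of the path in which the bonds change. And how do C9-C7 and the energy stand at a point past that one? At 73% of the stretch of the path in which the bonds change the electronic energy at B3LYP-D3(BJ)/def2-SVP in the gas phase is 5.0 kcal/mol below the minimum at the reactant end of the path, with C9-C7 at 2.06 Å (bond order 0.83). At 73% of that stretch the path is not yet at its end: the energy there lies 35.9 kcal/mol above the minimum at the product end of the path. The step as a whole comes to a reaction energy of -40.9 kcal/mol in electronic energy between the minima at the two ends of the path at B3LYP-D3(BJ)/def2-SVP in the gas phase.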